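A: What becomes of these two molecules, atom by atom?

B: Start with the groups on the reacting atoms in the drawing, `[CH:6]#[N+:5][NH-:7].C[C:3]#[C:9]C#N>>C[c:3]1[nH:7][n:5][cH:6][c:9]1C#N`. On the left, C3 carries a methyl group and C9 a cyano group, at the two ends of the alkyne's triple bond, while C6 and N7, the ends of the nitrile imine, each carry one hydrogen, with N5 between them. The step drawn here, read from left to right, is a 1,3-dipolar cycloaddition of a nitrile imine to an alkyne. N5 bears a formal plus charge and N7 a formal minus charge; the product carries neither. The product is a pyrazole, a ring of five atoms: three carbons and two nitrogens. Two bonds are new on the right: C6-C9 and N7-C3. The cyano-bearing C9 is bonded to the hydrogen-bearing C6, and the methyl-bearing C3 to N7. No bond is gone outright: C6-N5 and C9-C3, triple on the left, are drawn double in the ring. One set of geometries, optimised at B3LYP-D3(BJ)/def2-SVP, serves both levels; reaction energies are differences between the separate, relaxed molecules of the two sides; electronic energies in the gas phase are used throughout. The reaction energy of this step is -103.2 kcal/mol at B3LYP/def2-SVP, -108.7 kcal/mol at B3LYP-D3(BJ)/def2-SVP, a shift of -5.5 kcal/mol. For this class (384 counted steps), the shift has a median of -7.7 kcal/mol, eight of ten from -9.7 kcal/mol to -5.3 kcal/mol; among those counted, this step lies inside that span. For a further step of this class, the reaction energy at B3LYP-D3(BJ)/def2-SVP is estimated as the one at B3LYP/def2-SVP less 7.7 kcal/mol, with a margin of 2.4 kcal/mol (how far the span above reaches from its median); the margin is on the shift between the two levels alone, not on how accurate either level is. Applied to this step, the rule turns -103.2 kcal/mol into -110.9 kcal/mol (less 7.7 kcal/mol), where B3LYP-D3(BJ)/def2-SVP gives -108.7 kcal/mol, a gap of 2.2 kcal/mol, inside the margin.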